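The forecaster could see two drawn molecules, the list of bonds that change, and the level and medium in which the answer was wanted. It could see no optimised geometry, no energy, no charge and no bond order. The reaction as drawn is `C[OH:6].[H]/N=[C:8](/C)[CH2:4]ON>>NO[CH3:4].[H]/N=[C:8](/C)[O:6]C`, and partner A is `C[OH:6]`, which bears O6 and H6, and partner B is `[H]/N=[C:8](/C)[CH2:4]ON`, which bears C4 and C8. Read off the structures alone, C8 is the imine carbon, bearing a methyl group and the methylene carbon C4, and C4 is linked through oxygen to an amino group. Two bonds form, C4-H6 and C8-O6. Two bonds break, O6-H6 and C8-C4. The reacting atoms C8, C4, H6 and O6 make up a ring of four atoms at the transition state.

From this the forecaster reasoned that an exchange of sigma bonds in a small ring between neutral closed-shell molecules should be costly. It argued that the hydrogen would have to pass between oxygen and carbon at an angle far from linear. The carbon-carbon bond was thought to be strong and non-polar, so that it would give little help to a flow of charge. Some relief was expected from the imine nitrogen, which the forecaster thought would make C8 open to attack by the methanol oxygen. The forecaster judged the departing methylene fragment to be a poor leaving group, since an oxygen next to carbon should not support a developing negative charge there. On the energy balance the forecaster assumed that the bonds traded would be roughly equal in worth, with the imidate product expected to be mildly better off. The forecaster inferred that a nearly balanced exchange through a ring should have a central transition state. It pictured the carbon-carbon bond as stretched but not yet gone, and it expected the new carbon-oxygen bond to be still somewhat long.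

The optimised saddle point can be taken one quantity at a time, geometry first. The optimised structures have C8-C4 measuring 1.52 Å at the reactant end of the path and C8-C4 measuring 2.25 Å at the transition state. For this distance, the forecast of 2.05 Å for C8-C4 was 0.20 Å too short. The bond that replaces it at the same carbon is found as C8-O6 measuring 1.95 Å, against C8-O6 measuring 1.35 Å at the product end of the path. The blind forecast of 1.85 Å for C8-O6 at the transition state was 0.10 Å too short, which counts as a hit. The hydrogen in transit sits between its two neighbours, with O6-H6 measuring 1.21 Å and C4-H6 measuring 1.42 Å. The saddle point carries a single imaginary frequency of 1708i cm-1, and of the stretching of the four forming and breaking bonds in the imaginary mode, C4-H6 makes up 51%, while of the stretching of the four forming and breaking bonds in the imaginary mode, O6-H6 makes up 48%.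

How far each bond has come is a matter of bond orders, and here the charges are IAO charges and the bond orders are of Wiberg's kind, in the IAO basis, at B3LYP-D3(BJ)/def2-SVP. On the breaking side, C8-C4 has made 74% of its change in bond order at the transition state and O6-H6 has made 53% of its change in bond order. On the forming side, C4-H6 has made 41% of its change in bond order and C8-O6 has made 33% of its change in bond order. Over the whole set, the four forming and breaking bonds have made 50% of their change in bond order on average. On the placement of the saddle point along the path, the blind forecast that the transition state would be central holds: the transition state is central.

The energies remain. By convention, the level is ωB97M-V/def2-TZVP//B3LYP-D3(BJ)/def2-SVP in the gas phase and the energies are given in electronic energy, unless something else is named; a barrier is counted from the separated molecules. The balance of the two sides is given by a reaction energy in electronic energy between the separate, relaxed molecules of the two sides at ωB97M-V/def2-TZVP//B3LYP-D3(BJ)/def2-SVP in the gas phase that comes to -4.2 kcal/mol. At the level of the geometry the cost can be split between the two molecules: the 21.9 kcal/mol of electronic energy to distort partner A, the 65.8 kcal/mol of electronic energy to distort partner B and the electronic interaction energy of -17.5 kcal/mol between them add up to the barrier of 70.2 kcal/mol in electronic energy above the separated molecules at B3LYP-D3(BJ)/def2-SVP in the gas phase. Within that split, the electronic distortion energy of partner A at B3LYP-D3(BJ)/def2-SVP in the gas phase, 21.9 kcal/mol, is smaller than that of partner B, 65.8 kcal/mol. The refined single-point energies yield a barrier in electronic energy above the separated molecules at ωB97M-V/def2-TZVP//B3LYP-D3(BJ)/def2-SVP in the gas phase that comes to 80.5 kcal/mol. Concerning that height, the blind forecast of 60.0 kcal/mol for the barrier in electronic energy above the separated molecules at ωB97M-V/def2-TZVP//B3LYP-D3(BJ)/def2-SVP in the gas phase was 20.5 kcal/mol too low.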